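`CC(C)(C)[N+:2](=[CH2:6])[O-:5].CC(=O)[C:3]#[CH:4]`

Bonds to make: C6-C4 and O5-C3, in `CC(C)(C)[N+:2](=[CH2:6])[O-:5].CC(=O)[C:3]#[CH:4]>>CC(=O)[C:3]1=[CH:4][CH2:6][N:2](C(C)(C)C)[O:5]1`. As drawn, from left to right, this step is a 1,3-dipolar cycloaddition of a nitrone to an alkyne. I take the partners one at a time. The first is `[CH2:6]=[N+:2]([O-:5])C(C)(C)C`. C6 is a methylene end, tied to N2 by a double bond. N2 carries the positive charge, the tert-butyl group and O5. O5 carries the negative charge. The second is `[CH:4]#[C:3]C(C)=O`. C3 and C4 share a triple bond. C3 holds the acetyl group, and C4 holds a hydrogen. So C6 has to reach C4, and O5 has to reach C3. I write down the other end: `CC(=O)[C:3]1=[CH:4][CH2:6][N:2](C(C)(C)C)[O:5]1`. That molecule holds a ring of five atoms. I walk around it: C3, C4, C6, N2, O5, and back to C3. C6-N2 is drawn double on the left and single on the right. C4-C3 is drawn triple on the left and double on the right. No drawn bond breaks in this step. That much I read off the drawing. Energy and timing I cannot read off a drawing, so I fix my terms now. Unless something else is named, an energy here is an electronic energy at B3LYP-D3(BJ)/def2-SVP in the gas phase and a barrier is counted from the complex of the two partners. By bond order is meant the Wiberg bond order in the IAO basis, by charge the IAO charge.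

Now I walk the path from the reactant end. Where does the transition state lie? The transition state is reached at 32% of the stretch of the path in which the bonds change. How high does it stand? The climb comes out as a 10.2 kcal/mol barrier at B3LYP-D3(BJ)/def2-SVP in the gas phase, in electronic energy, above the complex of the two partners. Beside it stands a 15.1 kcal/mol barrier at ωB97M-V/def2-TZVP//B3LYP-D3(BJ)/def2-SVP in the gas phase, in electronic energy, above the complex of the two partners. I note both and turn to the two new bonds. Which of them has come further at the transition state? At the transition state, O5-C3 is less advanced than C6-C4. How far have they come on average? At the transition state the two forming bonds stand, on average, at 30% of their change in bond order; under 40% counts as early and over 60% as late, so it is early; the per cent of the stretch measures something else, the place on the way. Do C6-C4 and O5-C3 change together or one after the other? Along the path O5-C3 lags behind C6-C4. Along the path the bonds change in one stage. Where on the path does each reach the midpoint of its change? C6-C4 is half changed at 37% of the stretch of the path in which the bonds change, and O5-C3 is half changed at 67% of that stretch.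

Then I look at the lengths of C6-C4 and O5-C3. Once 50% of the stretch of the path in which the bonds change lies behind, the electronic energy at B3LYP-D3(BJ)/def2-SVP in the gas phase has come to 4.8 kcal/mol above the complex of the two partners; C6-C4 measures 1.72 Å (bond order 0.76), O5-C3 measures 2.22 Å (0.35). I keep my eye on O5-C3 and on C6-C4. Once 98% of that stretch lies behind, the energy has come to -29.3 kcal/mol; C6-C4 measures 1.53 Å (bond order 0.98), O5-C3 measures 1.43 Å (0.97). From the point at 98% of that stretch the energy has 14.3 kcal/mol yet to fall to the minimum at the product end of the path. The calculation gives a -43.6 kcal/mol reaction energy at B3LYP-D3(BJ)/def2-SVP in the gas phase, in electronic energy, between the minima at the two ends of the path.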